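`C[CH:8]=O.C/[N:3]=[CH:6]/C`

The bonds at issue are C6-C8, N3-H8 and C8-H8, in the reaction `C[CH:8]=O.C/[N:3]=[CH:6]/C>>C[NH:3][C@H:6](C)[C:8](C)=O`. The steps classed with this one are steps that start from two molecules, taken from a public data set and computed anew; they share one pattern of bonds with it: a carbon-carbon bond forms, a hydrogen-nitrogen bond forms, a carbon-hydrogen bond breaks and a carbon-nitrogen double bond becomes a single bond. In the steps of one class the same bonds change and the same ones share an atom; the members have at most 10 non-hydrogen atoms.

One partner, `C[CH:8]=O`, is acetaldehyde: its carbonyl carbon C8 carries a methyl group, a doubly bonded oxygen and the hydrogen H8. The other partner, `C/[CH:6]=[N:3]/C`, is an imine with its two methyl groups drawn trans across the double bond: C6 carries one of them and a hydrogen, and N3 carries the other. Neither partner bears a formal charge. The hydrogen H8 passes from carbon to nitrogen: C8-H8 breaks and the new bond N3-H8 forms. The two carbons of the partners join through the new bond C6-C8, and C6-N3 drops to a single bond. At the saddle point the reacting atoms C6, N3, H8 and C8 form a ring of four atoms. The product is a ketone at C8, which now bears its methyl group, the oxygen and C6. N3 is now an amine nitrogen bearing a methyl group, the former H8 and C6, and C6 is a stereocentre, drawn with one configuration, bearing a methyl group, a hydrogen, N3 and C8.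

Counted from the separated molecules: electronic energies, gas phase, geometries from B3LYP-D3(BJ)/def2-SVP throughout. This step's barrier is 72.8 kcal/mol at B3LYP/def2-SVP and 67.1 kcal/mol at B3LYP-D3(BJ)/def2-SVP: it moves by -5.7 kcal/mol. Of its class 76 steps are computed alike: for them that move has a median of -4.4 kcal/mol, and eight of ten lie between -6.0 kcal/mol and -3.3 kcal/mol: this step lies inside that span. An estimate for a next step of the class computed alike: its barrier at B3LYP/def2-SVP and the class's median on top, 1.6 kcal/mol either way, for the barrier at B3LYP-D3(BJ)/def2-SVP; eight of ten or more of the counted steps bear that out. Taken as it is, this step's barrier at B3LYP/def2-SVP misses the one at B3LYP-D3(BJ)/def2-SVP by 5.7 kcal/mol; the class's median added gives a sum of 68.4 kcal/mol, 1.3 kcal/mol away: within the allowance. The 76 steps counted include this step.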